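The question is which bonds change in `C[C@@H]1C[C@:2]2(C)[N:3]=[N:4][C@H:9]1[N:1]=[N:5]2>>C[C@@H]1C[C:2](C)=[N:3][N:4]=[CH:9]1.[N:1]#[N:5]`, how the transition state looks and how high the barrier stands.

The forecaster thought at once that the bicyclic reactant would fall apart by losing dinitrogen. As drawn, C2 and C9 are the two bridgeheads, and three bridges of two atoms each connect them: N5 with N1, N3 with N4, and a methylene group with a methine that bears a methyl group. Each of the two nitrogen bridges is drawn with a double bond. C2 is joined to N5, N3, a methyl group and the methylene group, while C9 is joined to N1, N4, one hydrogen and the methine. On going to the right, C2-N5 and N1-C9 break, and the N5-N1 bond becomes the triple bond of dinitrogen. C2-N3 and C9-N4 each rise to a double bond, and N4-N3 drops to a single bond. The right-hand side therefore holds two molecules: dinitrogen and a six-membered ring. Neither the methylene group nor the methine appears in the list of changing bonds.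

The forecaster reasoned that the triple bond of dinitrogen and the new conjugation in the ring would make the step strongly downhill. It concluded that such a step should have an early transition state. The breaking bonds would then be stretched only moderately past a normal single bond, with the dinitrogen unit still clearly attached. The forecaster argued that C2 could support partial positive or radical character better than C9. It expected C2-N5 to be stretched further than N1-C9. The forecaster expected dinitrogen to leave readily over a barrier that should be easy to cross.

As drawn, from left to right, this step is a retro-Diels-Alder loss of dinitrogen from the bicyclic adduct of an azine and an alkene.

The geometry of the crossing comes first. The motion across the barrier appears as a single imaginary frequency of 529i cm-1. Of the stretching of the two breaking bonds in the imaginary mode, C2-N5 makes up 50%. The next question is how far each breaking bond stretches. One of the two starts from C2-N5 at 1.48 Å at the reactant end of the path and reaches C2-N5 at 1.84 Å at the transition state. The forecast of 2.15 Å for C2-N5 was 0.31 Å too long. The other goes from N1-C9 at 1.47 Å at the reactant end of the path to N1-C9 at 1.79 Å at the transition state. The forecast of 2.05 Å for N1-C9 was 0.26 Å too long.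

Bond orders come next, and for these and what is built on them, by bond order is meant the Wiberg bond order in the IAO basis, by charge the IAO charge, at B3LYP-D3(BJ)/def2-SVP. The two bonds that break come to a bond order of 0.53 for C2-N5 at the transition state and a bond order of 0.58 for N1-C9. The departing nitrogen pair has a bond order of 2.34 for N5-N1. Within the ring, the three remaining bonds on the list carry a bond order of 1.27 for C2-N3, a bond order of 1.28 for C9-N4 and a bond order of 1.54 for N4-N3. Expressed as progress, C2-N5 stands at 45% of its change in bond order, and N1-C9 stands at 41% of its change in bond order. The two breaking bonds have made 43% of their change in bond order on average, and the calculation assigns a synchronicity of 0.95 at the transition state. The blind forecast that the transition state would be early does not hold: this is a central transition state. The path runs in one stage.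

The energies remain to be settled. Energies are given in free energy (low modes after Grimme, 1 M) at ωB97M-V/def2-TZVP//B3LYP-D3(BJ)/def2-SVP in the gas phase, unless something else is named, and a barrier is counted from the reactant at its lowest located minimum. For the overall balance of the step, the calculation has a reaction energy of -49.1 kcal/mol in free energy (low modes after Grimme, 1 M) between the separate, relaxed molecules of the two sides at ωB97M-V/def2-TZVP//B3LYP-D3(BJ)/def2-SVP in the gas phase.

The effect of a surrounding continuum is the next point. Going from the gas phase to the SMD (solvation model based on density) continuum model of acetonitrile at B3LYP-D3(BJ)/def2-SVP, in electronic energy, moves the barrier, counted from the reactant at its lowest located minimum, by 0.4 kcal/mol, which counts as about the same. Going from the gas phase to the SMD (solvation model based on density) continuum model of toluene at B3LYP-D3(BJ)/def2-SVP, in electronic energy, moves the barrier, counted from the reactant at its lowest located minimum, by 0.3 kcal/mol, which counts as about the same.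

Now the barrier itself, method by method. On the geometries optimised at B3LYP-D3(BJ)/def2-SVP, the saddle point's and those of the minima on both sides, the barrier in free energy (low modes after Grimme, 1 M) above the reactant at its lowest located minimum in the gas phase comes to 7.7 kcal/mol at B3LYP-D3(BJ)/def2-SVP, 7.3 kcal/mol at B3LYP/6-31G(d), 6.3 kcal/mol at B3LYP-D3(BJ)/def2-TZVP, 11.3 kcal/mol at PBE0-D3(BJ)/def2-SVP and 10.7 kcal/mol at ωB97M-V/def2-TZVP. The blind forecast of 13.0 kcal/mol for the barrier in free energy (low modes after Grimme, 1 M) above the reactant at its lowest located minimum at ωB97M-V/def2-TZVP//B3LYP-D3(BJ)/def2-SVP in the gas phase was 2.3 kcal/mol too high.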